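`C[C:11]1=[C:6](c2ccccc2)[C@@H:3]2[O:4][C:2](=O)[C@@:7]1(F)[CH:10]=[CH:9]2`

Two bonds have to break, C7-C2 and C3-O4, and no bond between a new pair of atoms has to form in the reaction `C[C:11]1=[C:6](c2ccccc2)[C@@H:3]2[O:4][C:2](=O)[C@@:7]1(F)[CH:10]=[CH:9]2>>O=[C:2]=[O:4].C[c:11]1[c:7](F)[cH:10][cH:9][cH:3][c:6]1-c1ccccc1`. As drawn, from left to right, this step is a retro-Diels-Alder loss of carbon dioxide from the bicyclic adduct of a 2-pyrone and an alkyne. The reactant is a bicycle with two bridgehead atoms, C3 and C7, joined by three bridges of two atoms each: O4 and C2, C6 and C11, C9 and C10. C2 bears a carbonyl oxygen besides O4, and the bridge through O4 and C2 is a cyclic ester. C7 carries a fluorine atom and C3 a hydrogen atom. On the bridge through C6 and C11, C6 bears a phenyl group and C11 a methyl group. Breaking C7-C2 and C3-O4 detaches the ester bridge at both bridgeheads. Two molecules stand on the product side. One is carbon dioxide, whose carbon is C2 and whose oxygens are O4 and the former carbonyl oxygen; O4-C2 rises to a double bond. The other is a biphenyl, with C3, C6, C11, C7, C10 and C9 as the atoms of its substituted ring. C7-C10, C7-C11, C9-C3 and C3-C6 are drawn single in the reactant, C11-C6 and C10-C9 double; in the product, these bonds make up one benzene ring. In that ring, C11 with its methyl group stands between C7 with its fluorine atom and C6 with its phenyl group. A reaction energy is the difference between the separate, relaxed molecules of the two sides; the energies are electronic, in the gas phase; one set of geometries, optimised at B3LYP-D3(BJ)/def2-SVP, serves both levels. For this step the calculation gives a reaction energy of -46.9 kcal/mol at B3LYP-D3(BJ)/def2-SVP and of -52.3 kcal/mol at B3LYP-D3(BJ)/def2-TZVP, a shift of -5.4 kcal/mol. For this class (367 counted steps), the shift has a median of -5.2 kcal/mol, eight of ten from -6.1 kcal/mol to -4.8 kcal/mol; among those counted, this step lies inside that span. With a further step of this class in hand, the reaction energy at B3LYP-D3(BJ)/def2-TZVP is estimated as the one at B3LYP-D3(BJ)/def2-SVP less 5.2 kcal/mol; the margin is 0.9 kcal/mol, that span's farthest reach from its median; the margin tells how well the one level can stand in for the other in this class, not how accurate either is. This step by the rule: -46.9 kcal/mol less 5.2 kcal/mol comes to -52.1 kcal/mol; the value computed at B3LYP-D3(BJ)/def2-TZVP is -52.3 kcal/mol, a gap of 0.2 kcal/mol, inside the margin. With the geometries unchanged, a better level, ωB97M-V/def2-TZVP, gives this step a reaction energy of -43.7 kcal/mol.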